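The 1,3-dioxolan-2-yl member: `C[BH-:4](C)[N+:8](C1OCCO1)=[CH2:6]>>C[B:4](C)[N:8](C1OCCO1)[CH3:6]`. The acetoxymethyl member: `CC(=O)OC[N+:8]([BH-:4](C)C)=[CH2:6]>>CC(=O)OC[N:8]([B:4](C)C)[CH3:6]`. Taken from left to right as drawn, each of the two reactions is a hydride shift from boron to carbon in the Lewis adduct of a borane and an imine.

Both members have the same reacting core. On the left-hand side, B4 carries H4 and two methyl groups and bears a formal negative charge; it is bonded to N8, which bears a formal positive charge and is doubly bonded to the methylene carbon C6. The right-hand side carries no formal charges: B4 has its two methyl groups and N8 as its three neighbours, and C6 is a methyl group on N8. The H4-C6 bond forms, the B4-H4 bond breaks, and C6-N8 drops to a single bond. The one changed group is the remaining substituent on N8. In the 1,3-dioxolan-2-yl member it is a five-membered ring of three carbons and two oxygens, attached through the carbon that lies between the two oxygens. In the acetoxymethyl member it is a methylene carbon bearing the oxygen of an acetate ester, attached through that methylene carbon. On each side of both reactions the group sits directly on N8, an atom whose bonds change, and N8 separates it from B4 and C6.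

Two reaction energies within 1.0 kcal/mol of each other are too close to call; otherwise the more negative one is named as the lower; structures are not part of the comparison: reactants and products are those of B3LYP-D3(BJ)/def2-SVP, and so are the harmonic frequencies; both reaction energies are defined alike: the difference between the reactant and the product, each at its lowest located minimum, with the left-hand side subtracted; only the kind of energy changes; level and medium stay B3LYP-D3(BJ)/def2-SVP and the gas phase; free energy is meant at 298.15 K, with each molecule as an ideal gas at 1 atm. In electronic energy, -40.2 kcal/mol is computed as the reaction energy of the 1,3-dioxolan-2-yl member, -39.8 kcal/mol as that of the acetoxymethyl member, 0.4 kcal/mol from each other: no lower member is named. The 1,3-dioxolan-2-yl member's reaction energy in free energy amounts to -40.5 kcal/mol, the acetoxymethyl member's to -38.1 kcal/mol, so that the 1,3-dioxolan-2-yl member lies 2.4 kcal/mol lower. Subtracting the 1,3-dioxolan-2-yl member's reaction energy from the acetoxymethyl member's gives the energy of a formal exchange: the acetoxymethyl member's reaction forwards, the 1,3-dioxolan-2-yl member's backwards. The step from electronic energy to free energy changes the reaction energy of the 1,3-dioxolan-2-yl member by -0.3 kcal/mol and that of the acetoxymethyl member by +1.7 kcal/mol; with its sign, the difference is +0.4 kcal/mol before and +2.4 kcal/mol after the change, 2.0 kcal/mol apart. Within the class (115 counted pairs from 80 reactions), this change of the kind of energy shifts a reaction energy by 2.0 kcal/mol and the difference within a pair by 0.6 kcal/mol, median sizes; in eight pairs out of ten the difference changes by at most 1.2 kcal/mol; a lower member is named in electronic energy in 79 pairs; in free energy that member stays lower in 63, gives way in none, and the call is too close in 16; the pairs counted for the class include this pair. Given a further pair from this class, estimate the difference in free energy by the one in electronic energy; eight times out of ten the two lie within 1.2 kcal/mol; in 63 of the 79 ranked pairs the lower member stays the same; for a single reaction energy the median shift is 2.0 kcal/mol: at least twice a difference's 0.6 kcal/mol; whether the harmonic treatment is right in itself, these counts do not say. This pair's own difference changes by 2.0 kcal/mol between the two settings, outside the rule's 1.2 kcal/mol; in electronic energy no lower member can be named, while in free energy the 1,3-dioxolan-2-yl member lies lower.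

How often such an estimate holds was counted on some computed cases of the class; for further cases it may hold less often.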